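I start with the groups on and next to the reacting atoms in `C/[N+:3]([CH2-:7])=[CH:1]/[C:8](C)=O.FC(F)(F)[CH:4]=[CH2:9]>>C[N:3]1[CH2:7][C@H:4](C(F)(F)F)[CH2:9][C@H:1]1[C:8](C)=O`. As drawn, from left to right, this step is a 1,3-dipolar cycloaddition of an azomethine ylide to an alkene. In the ylide `C/[N+:3]([CH2-:7])=[CH:1]/[C:8](C)=O`, the nitrogen N3 carries a methyl group and the formal positive charge. C7 is a plain methylene end on that nitrogen, and it carries the formal negative charge. C1 is joined to N3 by the drawn double bond and has one hydrogen. It also holds an acetyl group through C8, the ketone carbon, which bears a methyl group and the oxygen. The two carbon ends of the ylide are therefore different: one has hydrogens alone, and the other has a ketone right beside it.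

The alkene `FC(F)(F)[CH:4]=[CH2:9]` also has two different ends. C4 carries one hydrogen and the trifluoromethyl group, while C9 is a plain methylene end with two hydrogens.

Two bonds must form, and each joins an end of the ylide to an end of the alkene. C1-C9 links the carbon with the acetyl group to the methylene end of the alkene. C7-C4 links the methylene end of the ylide to the carbon with the trifluoromethyl group. In the same step, C9-C4 and C1-N3 each drop to a single bond.

What is new in `C[C:8](=O)[C@@H:1]1[CH2:9][C@@H:4](C(F)(F)F)[CH2:7][N:3]1C` is a five-membered ring of N3, C7, C4, C9 and C1, with both formal charges gone. C1 now bears the acetyl group and one hydrogen, C4 bears the trifluoromethyl group and one hydrogen, and both are drawn as stereocentres.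

On geometries from B3LYP-D3(BJ)/def2-SVP throughout: electronic energies in the gas phase, with barriers from the complex of the two partners. From the separated molecules this step's barrier at B3LYP/def2-SVP reads 5.0 kcal/mol; they first bind to a complex 2.8 kcal/mol below them, and from that complex the barriers here are counted. Keep basis-set superposition in mind: with a double-zeta basis, partners that sit close use each other's basis functions, so the complex and the saddle point both come out a few kcal/mol too low relative to the separated molecules. From B3LYP/def2-SVP to B3LYP-D3(BJ)/def2-SVP this step's barrier goes from 7.8 kcal/mol to 5.4 kcal/mol: by -2.4 kcal/mol. Of its class 308 steps are computed alike: for them that move has a median of -2.1 kcal/mol, and eight of ten lie between -3.2 kcal/mol and -1.3 kcal/mol: this step lies inside that span. Add the class's median to a barrier at B3LYP/def2-SVP: in eight of ten or more of these steps the sum lay within 1.1 kcal/mol of the barrier at B3LYP-D3(BJ)/def2-SVP; on a next step of the class allow for as much. This step's own sum, 5.7 kcal/mol, misses its barrier at B3LYP-D3(BJ)/def2-SVP by 0.3 kcal/mol: within the allowance; with nothing added the two barriers lie 2.4 kcal/mol apart; this step is itself among the 308 steps counted.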